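The bonds to make and break in `[H]/N=[C:8](/[O:2][CH3:5])[NH:4]N>>N[NH:4][CH3:5].N=[C:8]=[O:2]` are these: C5-N4 forms, C5-O2 breaks and N4-C8 breaks. The steps classed with this one are steps that start from one molecule, taken from two public data sets and computed anew; they share one pattern of bonds with it: a carbon-nitrogen bond forms, a carbon-nitrogen bond breaks, a carbon-oxygen bond breaks and a carbon-oxygen single bond becomes a double bond. Membership goes by the changing bonds and by which of them share an atom, not by what else the molecule bears; the largest member has 10 non-hydrogen atoms.

What is the starting molecule? Its centre is C8, a carbon with three neighbours: an unlabelled nitrogen joined by a double bond and carrying one hydrogen, then O2 and N4, each joined by a single bond. O2 carries the methyl carbon C5. N4 carries one hydrogen and a terminal amino nitrogen. No ring is drawn in this molecule.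

Which atoms change partners? C5-O2 breaks and C5-N4 forms, with C5 as the atom that changes partners. N4-C8 breaks and C8-O2 rises to a double bond. At the saddle point the reacting atoms form a ring of four atoms: C5, O2, C8 and N4.

What comes out? Two molecules do. In `[CH3:5][NH:4]N`, N4 now bears a methyl group beside its hydrogen and the amino nitrogen. In `N=[C:8]=[O:2]`, which is isocyanic acid, C8 now bears two double bonds, one to O2 and one to the nitrogen with its hydrogen, and O2 is a terminal atom.

Geometries from B3LYP-D3(BJ)/def2-SVP; on them electronic energies in the gas phase, barriers from the minimum at the reactant end of the path. 75.1 kcal/mol at B3LYP/def2-SVP, 73.9 kcal/mol at B3LYP-D3(BJ)/def2-SVP: this step's barrier moves by -1.2 kcal/mol between the two. For that change the class's median is -0.9 kcal/mol over 128 steps computed alike; eight of ten lie between -2.0 kcal/mol and -0.4 kcal/mol; this step lies inside that span. The class moves by -0.9 kcal/mol in the median, by less than its allowance; on a single step the median may help or not; the barrier at B3LYP-D3(BJ)/def2-SVP of a next step computed alike is estimated by its barrier at B3LYP/def2-SVP with the class's median added, give or take 1.1 kcal/mol: eight of ten or more of the counted steps lay inside. Left as it stands, this step's 75.1 kcal/mol at B3LYP/def2-SVP lies 1.2 kcal/mol from its barrier at B3LYP-D3(BJ)/def2-SVP; the sum with the median, 74.2 kcal/mol, is 0.3 kcal/mol off, within the allowance. The 128 steps counted include this step.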